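`c1ccc(C[C@@H:4]2[CH:8]=[N:7][CH2:6]2)cc1`

C4-C6 breaks, C4-C8 rises to a double bond, N7-C6 rises to a double bond and C8-N7 drops to a single bond, all in the same step. No new connection between atoms appears: every pair of atoms bonded in the product is already bonded in the reactant, and no hydrogen changes its atom. The reaction as drawn is `c1ccc(C[C@@H:4]2[CH:8]=[N:7][CH2:6]2)cc1>>c1ccc(C/[CH:4]=[CH:8]/[N:7]=[CH2:6])cc1`. The reactant, `C1=NC[C@@H]1Cc1ccccc1`, contains a four-membered ring of three carbon atoms and one nitrogen atom, with one double bond in the ring, between carbon and nitrogen. Labelled, the reactant is `c1ccc(C[C@@H:4]2[CH:8]=[N:7][CH2:6]2)cc1`. Around the ring the atoms run C4, C8, N7, C6 and back to C4. C8 carries one hydrogen, N7 carries none, and C6 is a methylene group between N7 and C4. C4 is the stereogenic centre of the molecule: it bears one hydrogen and a benzyl group, a methylene linked to an unsubstituted phenyl ring. The four-membered ring holds no other group. The product, `C=N/C=C/Cc1ccccc1`, is an open chain whose one remaining ring is the phenyl ring; labelled, it is `c1ccc(C/[CH:4]=[CH:8]/[N:7]=[CH2:6])cc1`. The four reacting atoms stand in an unbranched row, C4, C8, N7, C6. The benzyl group stays on C4, which also keeps its hydrogen and is no longer a stereogenic centre. C8 keeps its hydrogen, and N7, still without hydrogen, stands inside the chain. C6 keeps both its hydrogens and forms a methylene end of the chain, attached to N7 alone. The benzyl group and N7 stand on opposite sides of the double bond between C4 and C8. A card of this reaction's class is counted over 34 reactions that we have computed ourselves, each with a path that joins its two ends; each is, as drawn, a four-electron ring opening of a 1-azetine; all of them are computed here along the path that forms the new stereogenic double bond in the (E) form, and start from a 2-phenyl-1-azetine with a group at position 4 or a 1-azetine with a group at position 3. At ωB97M-V/def2-TZVP//B3LYP-D3(BJ)/def2-SVP in the gas phase, all energies are electronic; a barrier counts from the minimum at the reactant end of the path. Eight of ten barriers of the card lie between 27.8 kcal/mol and 36.4 kcal/mol; the median is 33.6 kcal/mol. With each member left out in turn, the median of the others misses its barrier by 2.9 kcal/mol on the mean and comes within two kcal/mol for 41% of them. Made without this reaction, the estimate is 33.4 kcal/mol. The calculation gives a barrier of 36.5 kcal/mol. Against the card's middle eight tenths this barrier lies at the span's upper edge. The estimate is 3.1 kcal/mol too low; this miss is about as large as the card's mean error, 2.9 kcal/mol. At the saddle point, for C4-C6 the card's middle eight tenths run from 2.08 Å to 2.12 Å, the card's estimate is 2.10 Å, the calculated length 2.12 Å. Judged by how far the bond changes have come, the transition state is central.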